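`[H]/N=[C:5](\C)[C:8](=C)[C:4](=C)[OH:6]`

Three bonds have to be made or broken, C5-O6, C8-C5 and C4-O6, and the reaction as drawn carries their labels: `[H]/N=[C:5](\C)[C:8](=C)[C:4](=C)[OH:6]>>[H]/N=[C:5](\C)[OH:6].C=[C:4]=[C:8]=C`. The bonds that change in this step: a carbon-oxygen bond forms, a carbon-carbon bond breaks, a carbon-oxygen bond breaks and a carbon-carbon single bond becomes a double bond; the members of its class, steps that start from one molecule, drawn from two public data sets and recomputed here, share this pattern. Of a structure only the changing bonds, and which of them have an atom in common, decide on membership; 10 non-hydrogen atoms is the largest member's size. I read the starting material as one open-chain molecule, a diene whose inner carbons are C8 and C4, each carrying a methylene end through a double bond. C4 also bears a hydroxyl group, with O6 as its oxygen. C8 also bears C5, an imine carbon that has a methyl group and a double bond to a nitrogen with one hydrogen. In this step, C4-O6 breaks and C8-C5 breaks, while O6 forms a new bond to C5 and C4-C8 rises to a double bond. At the saddle point the reacting atoms C4, C8, C5 and O6 form a ring of four atoms. The step gives two molecules. In `[H]/N=[C:5](\C)[OH:6]`, C5 now bears the hydroxyl group. In `C=[C:4]=[C:8]=C`, C4 and C8 are the middle atoms of a chain of four carbons, and each of them has two double bonds. B3LYP-D3(BJ)/def2-SVP, gas phase, for energies, geometries and harmonic frequencies alike; in this class one molecule passes through the saddle point, and both barriers count from the minimum at the reactant end of the path. Vibrations keep half a quantum each even at absolute zero: the zero-point energy; its change on the way to the saddle point goes into the barrier. The electronic barrier of this step, 99.8 kcal/mol, becomes 95.2 kcal/mol with zero-point energy: the correction amounts to -4.6 kcal/mol. In the 325 steps counted for this class the median correction is -3.1 kcal/mol, four in five from -4.3 kcal/mol to -2.0 kcal/mol; this step's correction lies under that range. On a further step of the class take 3.1 kcal/mol off the electronic barrier and keep a margin of 1.2 kcal/mol: that held in at least four of five counted steps. On this step the rule predicts 96.7 kcal/mol, the calculation finds 95.2 kcal/mol, 1.5 kcal/mol away, outside the margin.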